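At the reactant end of the path stand two molecules, and the whole step reads `CC[C:2]#[N+:4][O-:8].CS(=O)(=O)/[CH:3]=[CH:9]/C>>CC[C:2]1=[N:4][O:8][C@@H:9](C)[C@@H:3]1S(C)(=O)=O`. On the left, C2 carries an ethyl group and is triply bonded to N4, which bears a formal positive charge. N4 is joined to O8, which bears a formal negative charge. The other molecule is an alkene: C3 carries a methylsulfonyl group, C9 carries a methyl group, and a double bond joins the two carbons.

As drawn, from left to right, this step is a 1,3-dipolar cycloaddition of a nitrile oxide to an alkene.

On the right the two molecules have become one ring of five atoms: C2, N4, O8, C9 and C3. Two bonds form, C2-C3 and O8-C9. C2 is now bonded to C3, the carbon with the methylsulfonyl group, and O8 to C9, the carbon with the methyl group. C3-C9 drops to a single bond. C2-N4, drawn triple on the left, is drawn double on the right, and the formal charges on N4 and O8 are gone. The ethyl group stays on C2, the methylsulfonyl group on C3 and the methyl group on C9, and the ring carries two stereocentres, C3 and C9.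

To follow the step along its path, energies and bond orders are needed. Unless the sentence names something else, read every energy as electronic energy at B3LYP-D3(BJ)/def2-SVP in the gas phase and every barrier as measured from the complex of the two partners. The bond orders are of Wiberg's kind, in the IAO basis. How far apart do C2 and C3, and O8 and C9, stand near the start of the stretch in which the bonds change? In the calculation, 4% of the way along the stretch of the path in which the bonds change, the electronic energy at B3LYP-D3(BJ)/def2-SVP in the gas phase lies 8.5 kcal/mol above the complex of the two partners; C2-C3 measures 2.68 Å (bond order 0.05), O8-C9 measures 2.46 Å (0.08).

Where on this stretch does the transition state lie? The transition state comes at 41% of the stretch of the path in which the bonds change. At that saddle point C2, N4, O8, C9 and C3 form a ring of five atoms.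

How far have the two forming bonds come there? Early or late is judged here by the bond orders: on average the two forming bonds have come 30% of their way at the transition state (early under 40%, late over 60%), which makes it early; the place on the way, in per cent of the stretch, is a second measure.

Which of O8-C9 and C2-C3 has come further at that point? O8-C9 and C2-C3 are about equally far along at the transition state.

How high is the climb to the saddle point? The calculation finds a barrier that comes to 15.8 kcal/mol above the complex of the two partners, in electronic energy at B3LYP-D3(BJ)/def2-SVP in the gas phase. Beside it stands a barrier that comes to 18.1 kcal/mol above the complex of the two partners, in electronic energy at ωB97M-V/def2-TZVP//B3LYP-D3(BJ)/def2-SVP in the gas phase.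

Do C2-C3 and O8-C9 change together or one after the other? Along the path C2-C3 and O8-C9 change together. The path runs in one stage.

At what place on the stretch is each of them half changed? C2-C3 is half changed at 55% of the stretch of the path in which the bonds change, and O8-C9 is half changed at 56% of that stretch.

What do C2-C3 and O8-C9 measure near the close of the stretch? In the calculation, 97% of the way along the stretch of the path in which the bonds change, the electronic energy at B3LYP-D3(BJ)/def2-SVP in the gas phase lies 20.3 kcal/mol below the complex of the two partners; C2-C3 measures 1.63 Å (bond order 0.93), O8-C9 measures 1.57 Å (0.84).

From the point at 97% of that stretch the energy has 10.1 kcal/mol yet to fall to the minimum at the product end of the path.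

The step has a reaction energy that comes to -30.4 kcal/mol between the minima at the two ends of the path, in electronic energy at B3LYP-D3(BJ)/def2-SVP in the gas phase. On the same geometries the more reliable ωB97M-V/def2-TZVP gives this step a reaction energy of -37.5 kcal/mol.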